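The question: in `C[C:4]1=[N:3][CH:1]([OH:6])ON1>>C[C:4]1([OH:6])NO[CH:1]=[N:3]1`, what happens to C4-O6, C1-O6, C4-N3 and C1-N3, and what does the step look like from its structures?

The bonds that change in this step: a carbon-oxygen bond forms, a carbon-oxygen bond breaks, a carbon-nitrogen single bond becomes a double bond and a carbon-nitrogen double bond becomes a single bond; the members of its class, steps that start from one molecule, drawn from a public data set and recomputed here, share this pattern. Membership goes by the changing bonds and by which of them share an atom, not by what else the molecule bears; the largest member has 9 non-hydrogen atoms.

The reactant is a five-membered ring built from C1, N3, C4, a ring nitrogen and a ring oxygen. C4 carries a methyl group, a double bond to N3 and a single bond to the ring nitrogen. That nitrogen bears a hydrogen and is joined to the ring oxygen. C1 carries one hydrogen, the ring oxygen, a single bond to N3 and the hydroxyl group through O6. N3 bears no hydrogen.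

C4-O6 forms at the carbon with the methyl group, and C1-O6 breaks at the carbon with the hydrogen. C4-N3 drops to a single bond, and C1-N3 rises to a double bond. At the saddle point the reacting atoms C1, N3, C4 and O6 form a ring of four atoms.

The product has its hydroxyl group on C4, which now bears four single bonds: to the methyl group, O6, N3 and the ring nitrogen. C1 now bears one hydrogen, the ring oxygen and a double bond to N3.

In this class one molecule passes through the saddle point; its barriers here are measured from the minimum at the reactant end of the path, at B3LYP-D3(BJ)/def2-SVP, gas phase, on that level's own geometries and harmonic frequencies. A barrier with zero-point energy is the electronic barrier plus the change in the energy that vibrations retain at absolute zero. A correction of -2.1 kcal/mol leads from this step's barrier of 61.2 kcal/mol in electronic energy to 59.1 kcal/mol with zero-point energy. Over 66 counted steps of the class: a median correction of -2.2 kcal/mol, -2.8 kcal/mol to -1.3 kcal/mol for four in five; this step's correction lies inside that range. For a further step of the class: its electronic barrier less 2.2 kcal/mol, margin 0.9 kcal/mol: enough in at least four of five counted steps. Applied here the rule yields 59.0 kcal/mol, the calculation 59.1 kcal/mol; that leaves 0.1 kcal/mol, which is inside the margin.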